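In the ring of `CO[C:9]1=[C:3](C(F)(F)F)[CH2:2][C:5](=O)[O:4][CH2:8]1` a methoxy group sits on C9 and a trifluoromethyl group sits on C3, and these two carbons are joined by the ring double bond. C2 is a methylene carbon between C3 and the carbonyl carbon C5. C8 is a methylene carbon between C9 and the ring oxygen O4. C5 and O4 belong to the ester group, so the ester is part of the ring. The ring of the reactant has six members. The methoxy group therefore stands next to the methylene carbon that carries oxygen, and the trifluoromethyl group stands next to the methylene carbon that carries the carbonyl carbon.

The step as drawn is `CO[C:9]1=[C:3](C(F)(F)F)[CH2:2][C:5](=O)[O:4][CH2:8]1>>CO[C:9]([C:3](C(F)(F)F)=[CH2:2])=[CH2:8].O=[C:5]=[O:4]`.

The step drawn here, read from left to right, is a retro-hetero-Diels-Alder loss of carbon dioxide from a 3,6-dihydro-2-pyranone to a diene.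

Two bonds break, C2-C5 and C8-O4. C2-C3 rises to a double bond, C9-C8 rises to a double bond, and O4-C5 rises to a double bond in the carbon dioxide, while C3-C9 drops to a single bond. In the diene C9 keeps the methoxy group and C3 keeps the trifluoromethyl group, and C2 and C8 are its two methylene ends.

From these structures one would expect the electrons to move around the ring in a closed cycle. The forecaster reasoned that such a cycle should give a single event in one stage. The forecaster argued that the two breaking bonds would be unequal partners in that event. It judged C8-O4 to be the weaker of the two. It reasoned that O4 would leave with electron density toward the forming carbon dioxide. The deficiency left on C8 should be relieved by the emerging C8-C9 double bond, which the methoxy group would enrich. The forecaster reasoned that the trifluoromethyl group on C3 would withdraw density and would hinder the loosening of C2-C5. So C8-O4 was expected to lengthen first, with C2-C5 following within the same stage. On the height of the climb, the forecaster reasoned that both bonds would have to stretch before the new pi bonds could form. It expected the donor at one end and the acceptor at the other to lower the barrier a little against an unsubstituted ring. The forecaster guessed a definite figure for that barrier and a central transition state.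

Now to the path itself, walked from the reactant end. For the energies that enter here, unless something else is named, an energy here is an electronic energy at B3LYP-D3(BJ)/def2-SVP in the gas phase, and a barrier is counted from the minimum at the reactant end of the path. By bond order is meant the Wiberg bond order in the IAO basis.

The atoms to watch are those of the two ring bonds that break. How long are C2-C5 and C8-O4 at the highest point of the path? At 51% of the stretch of the path in which the bonds change the electronic energy at B3LYP-D3(BJ)/def2-SVP in the gas phase is 43.0 kcal/mol above the minimum at the reactant end of the path, with C2-C5 at 1.75 Å (bond order 0.63), C8-O4 at 2.15 Å (0.31). The step has a barrier in electronic energy above the minimum at the reactant end of the path at B3LYP-D3(BJ)/def2-SVP in the gas phase that comes to 43.0 kcal/mol. Beside it stands a barrier in electronic energy above the minimum at the reactant end of the path at ωB97M-V/def2-TZVP//B3LYP-D3(BJ)/def2-SVP in the gas phase that comes to 49.7 kcal/mol. The blind forecast of 38.0 kcal/mol for the barrier in electronic energy above the minimum at the reactant end of the path at B3LYP-D3(BJ)/def2-SVP in the gas phase came out 5.0 kcal/mol too low.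

Where does the transition state lie? The transition state lies at 51% of the stretch of the path in which the bonds change. As to position, the blind forecast that the transition state would be central holds: judged by how far the bond changes have come, the transition state is central.

Do the two bonds change together or one after the other? At the transition state, C2-C5 is less advanced than C8-O4. C8-O4 reaches half of its change at 41% of the stretch of the path in which the bonds change, and C2-C5 reaches half of its change at 60% of that stretch. The blind forecast that C8-O4 would change before C2-C5 along the path holds: along the path C8-O4 changes before C2-C5. For the shape of the path, the forecast that the path would run in one stage holds: along the path the bonds change in one stage.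

What remains of the two breaking bonds on the far side of the saddle point? At 96% of the stretch of the path in which the bonds change the electronic energy at B3LYP-D3(BJ)/def2-SVP in the gas phase is 18.1 kcal/mol above the minimum at the reactant end of the path, with C2-C5 at 2.29 Å (bond order 0.09), C8-O4 at 2.44 Å (0.02). At 96% of that stretch the path is not yet at its end: the energy there lies 23.1 kcal/mol above the minimum at the product end of the path. The calculation gives a reaction energy of -5.0 kcal/mol in electronic energy between the minima at the two ends of the path at B3LYP-D3(BJ)/def2-SVP in the gas phase.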